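In `C=C/[CH:5]=[N+:7](/C)[O-:4].COC[C:9]#[N:6]>>C=C[C@@H:5]1[N:7](C)[O:4][C:9](COC)=[N:6]1` two bonds have to be made, C5-N6 and O4-C9, and none has to be broken outright.

As drawn, from left to right, this step is a 1,3-dipolar cycloaddition of a nitrone to a nitrile.

What are you looking at on the left? One molecule offers three reacting atoms in a row: C5, N7 and O4. C5 is a carbon with one hydrogen and a vinyl group, joined by a double bond to N7. N7 bears a methyl group and a formal positive charge. Its other neighbour is O4, held by a single bond and bearing a formal negative charge.

And the partner? It is methoxyacetonitrile. Its cyano group consists of C9 and N6, joined by a triple bond. C9 also bears the methoxymethyl group, and N6 has no other substituent.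

Which end meets which? As drawn, the carbon of the nitrone bonds to the nitrogen of the cyano group, and the oxygen of the nitrone bonds to the carbon of the cyano group. Now look at the two multiple bonds you started with. C5-N7 drops to a single bond. N6-C9 goes from a triple bond to a double bond.

What is new in the product? You now have a five-membered ring made of C5, N6, C9, O4 and N7, and it carries no formal charges. C5 has become a stereocentre, bearing its hydrogen, its vinyl group and two ring nitrogens.

Geometries from B3LYP-D3(BJ)/def2-SVP; on them electronic energies in the gas phase, barriers from the separated molecules.

This step's barrier is 14.9 kcal/mol at M06-2X/def2-TZVP and 13.0 kcal/mol at ωB97M-V/def2-TZVP: it moves by -1.9 kcal/mol.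

Its class, 49 steps computed alike, has a median of -1.3 kcal/mol for that change, with eight of ten from -1.9 kcal/mol to -0.8 kcal/mol: this step lies at the lower edge of that span.

The barrier at M06-2X/def2-TZVP with the class's median added came within 0.6 kcal/mol of the barrier at ωB97M-V/def2-TZVP in eight of ten or more of these steps: allow for as much on a next step of the class.

For this step too the sum came within the allowance: 13.6 kcal/mol, 0.6 kcal/mol from its barrier at ωB97M-V/def2-TZVP; taken as it is, the barrier at M06-2X/def2-TZVP misses that at ωB97M-V/def2-TZVP by 1.9 kcal/mol; this step is one of the 49 steps counted.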